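Look at the groups on and next to the reacting atoms as you read this step: `FC(F)(F)C[C:6](CC(F)(F)F)=[O+:9][O-:5].CC[OH:1]>>CC[O:1][C:6](CC(F)(F)F)(CC(F)(F)F)[O:9][OH:5]`. As drawn, from left to right, this step is an addition of the O-H bond of a single water or alcohol molecule across a carbonyl oxide, computed in the gas phase.

Start on the left with the carbonyl oxide. What does C6 carry? Two arms of one kind, each a methylene carbon bonded to C6 and bearing a trifluoromethyl group. The third neighbour of C6 is O9, joined to it by a double bond as drawn. O9 has a formal plus charge and carries O5, a terminal oxygen with a formal minus charge. And the partner on the left? It is ethanol: O1 bears the ethyl group and H1.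

Now turn to the right of the arrow, where you find one neutral molecule with no formal charges. What is new there? Two bonds are new. C6-O1 forms, and this places the ethoxy group on C6. O5-H1 forms, and this makes the terminal oxygen part of a hydroperoxy group. What is gone? O1-H1 breaks, and H1 passes from O1 to O5. C6-O9 drops to a single bond. How many neighbours does C6 have on the product side? Four, each by a single bond: O1, O9 and the two methylene carbons.

Both levels are run on one set of geometries, from B3LYP-D3(BJ)/def2-SVP; the energies are electronic, in the gas phase; each reaction energy is taken between the separate, relaxed molecules of the two sides. From M06-2X/def2-TZVP to ωB97M-V/def2-TZVP this step's reaction energy goes from -50.1 kcal/mol to -48.5 kcal/mol: the reaction energy shifts by +1.6 kcal/mol. For this class (124 counted steps), the shift has a median of +1.6 kcal/mol, eight of ten from +0.6 kcal/mol to +2.2 kcal/mol; this step is among those counted and lies inside that span. For a further step in this class, the estimate of the reaction energy at ωB97M-V/def2-TZVP is the value at M06-2X/def2-TZVP plus 1.6 kcal/mol, give or take 1.0 kcal/mol (how far that span reaches from its median); the margin tells how well the one level can stand in for the other in this class, not how accurate either is; in this class the margin exceeds half of the median shift (1.0 kcal/mol against 1.6 kcal/mol): eight of ten counted steps shift the same way, by anything from +0.6 kcal/mol to +2.2 kcal/mol, so the rule gives the direction rather than the size. On this step -50.1 kcal/mol plus 1.6 kcal/mol gives -48.5 kcal/mol, which is the value computed at ωB97M-V/def2-TZVP to the tenth; taken over unchanged, the value at M06-2X/def2-TZVP would lie 1.6 kcal/mol from the one at ωB97M-V/def2-TZVP.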